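`CC(=O)[C:5](C)=[N+:2]=[N-:4].CCC[C:8]#[C:3]C`

Let us start with what has to be made and what has to give way. Two bonds form, C5-C8 and N4-C3, and the drawing breaks no bond outright. As drawn, C5-N2 drops to a single bond, and C8-C3 goes from a triple bond on the left to a double bond on the right. We write the whole change on the board: `CC(=O)[C:5](C)=[N+:2]=[N-:4].CCC[C:8]#[C:3]C>>CCC[C:8]1=[C:3](C)[N:4]=[N:2][C@:5]1(C)C(C)=O`. The step drawn here, read from left to right, is a 1,3-dipolar cycloaddition of a diazo compound to an alkyne.

Now we read the partners atom by atom. In `CC(=O)[C:5](C)=[N+:2]=[N-:4]` a chain of three atoms runs C5, N2, N4. C5 carries a methyl group and an acetyl group, N2 holds the formal positive charge, and N4 holds the formal negative charge. In `CCC[C:8]#[C:3]C` the triple bond joins C8 and C3, with a propyl chain on C8 and a methyl group on C3. In `CCC[C:8]1=[C:3](C)[N:4]=[N:2][C@:5]1(C)C(C)=O` we count around the ring and find five atoms: C5, N2, N4, C3 and C8. C5 is now a ring carbon that still bears its methyl and acetyl groups, C3 keeps its methyl group, and C8 keeps its propyl chain.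

Two things stay open for us at this board: where along the path the transition state lies, and how high it stands. We fix our terms for the walk: here the level is B3LYP-D3(BJ)/def2-SVP in the gas phase, energies are told in electronic energy and a barrier is measured from the complex of the two partners, save where something else is named. The charges are IAO charges and the bond orders are of Wiberg's kind, in the IAO basis.

The atoms to look at are C5 and C8, and N4 and C3. In the calculation, at 2% of the stretch of the path in which the bonds change, the electronic energy at B3LYP-D3(BJ)/def2-SVP in the gas phase is 15.2 kcal/mol above the complex of the two partners, with C5-C8 at 2.63 Å (bond order 0.05), N4-C3 at 2.54 Å (0.06).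

Where does the transition state lie? The transition state lies at 34% of the stretch of the path in which the bonds change. The optimised structure there has the reacting atoms in a ring of five atoms, and the carbonyl group on C5 is s-trans, with its oxygen on the side of its bond to C5 away from the double bond C5-N2.

How high does it stand? The climb comes out as a barrier of 23.3 kcal/mol at B3LYP-D3(BJ)/def2-SVP in the gas phase, in electronic energy, above the complex of the two partners. Next to it stands a barrier of 24.9 kcal/mol at ωB97M-V/def2-TZVP//B3LYP-D3(BJ)/def2-SVP in the gas phase, in electronic energy, above the complex of the two partners. The path runs in one stage.

How far have C5-C8 and N4-C3 moved at the transition state? The two forming bonds have made 28% of their change in bond order at the transition state, on average: by that measure (under 40% early, over 60% late) it is early; where it lies on the way, in per cent of the stretch, is another measure.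

Past the transition state we stay with the same atoms: C5 and C8, N4 and C3. By the calculation, at 76% of the stretch of the path in which the bonds change, the electronic energy at B3LYP-D3(BJ)/def2-SVP in the gas phase is 2.5 kcal/mol below the complex of the two partners, with C5-C8 at 1.83 Å (bond order 0.78), N4-C3 at 1.75 Å (0.82). The path goes on beyond the point at 76% of that stretch: the energy there is still 34.7 kcal/mol above the minimum at the product end of the path. The calculation gives a reaction energy of -37.2 kcal/mol at B3LYP-D3(BJ)/def2-SVP in the gas phase, in electronic energy, between the minima at the two ends of the path.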